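`Fc1cccc([C:5](=[CH2:2])/[CH:3]=[CH:9]\[CH:8]=[CH:11]/[CH3:4])c1`

C2 is a terminal methylene carbon. It sits on C5, and C5 also carries the fluorophenyl group. C4 is the methyl carbon at the other end of the chain, bonded to C11, and it holds the hydrogen H4. Between C5 and C4 stand C3, C9, C8 and C11, and three double bonds run in a row: C5-C2, C9-C3 and C11-C8.

The step as drawn is `Fc1cccc([C:5](=[CH2:2])/[CH:3]=[CH:9]\[CH:8]=[CH:11]/[CH3:4])c1>>Fc1cccc(/[C:5]([CH3:2])=[CH:3]/[CH:9]=[CH:8]\[CH:11]=[CH2:4])c1`.

What changes between the two sides? H4-C2 forms and H4-C4 breaks. In the same step, C5-C2, C9-C3 and C11-C8 drop to single bonds, while C3-C5, C8-C9 and C4-C11 rise to double bonds. C5 ends up bearing a methyl group and the fluorophenyl group, and C4 ends up as a terminal methylene carbon.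

The step drawn here, read from left to right, is a [1,7]-sigmatropic hydrogen shift.

How high is the saddle point for this shift? The saddle point and the minima on both sides were optimised at B3LYP-D3(BJ)/def2-SVP, and every other level below is a single point on those geometries. The level is B3LYP-D3(BJ)/def2-SVP in the gas phase and the energies are given in electronic energy, unless something else is named; a barrier is counted from the reactant at its lowest located minimum. The calculation finds a barrier of 19.8 kcal/mol in electronic energy above the reactant at its lowest located minimum at B3LYP-D3(BJ)/def2-SVP in the gas phase.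

And how do the two ends of the path stand against each other? For this pair of structures there is a reaction energy in electronic energy between the separate, relaxed molecules of the two sides at B3LYP-D3(BJ)/def2-SVP in the gas phase that comes to -3.8 kcal/mol.

What becomes of these numbers at B3LYP/def2-SVP, which keeps the basis set of the optimisation? The step carries a barrier of 20.9 kcal/mol in electronic energy above the reactant at its lowest located minimum at B3LYP/def2-SVP//B3LYP-D3(BJ)/def2-SVP in the gas phase. Its two sides are separated by a reaction energy in electronic energy between the separate, relaxed molecules of the two sides at B3LYP/def2-SVP//B3LYP-D3(BJ)/def2-SVP in the gas phase that comes to -5.6 kcal/mol. Set against B3LYP-D3(BJ)/def2-SVP, B3LYP/def2-SVP//B3LYP-D3(BJ)/def2-SVP raises the barrier, counted from the reactant at its lowest located minimum, by 1.1 kcal/mol, both in electronic energy in the gas phase.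

What does PBE0-D3(BJ)/def2-TZVP, with another functional and another basis set, give for this saddle point? Here the step has a barrier of 19.6 kcal/mol in electronic energy above the reactant at its lowest located minimum at PBE0-D3(BJ)/def2-TZVP//B3LYP-D3(BJ)/def2-SVP in the gas phase. The two ends of the path show a reaction energy in electronic energy between the separate, relaxed molecules of the two sides at PBE0-D3(BJ)/def2-TZVP//B3LYP-D3(BJ)/def2-SVP in the gas phase that comes to -3.8 kcal/mol. Set against B3LYP-D3(BJ)/def2-SVP, PBE0-D3(BJ)/def2-TZVP//B3LYP-D3(BJ)/def2-SVP moves the barrier, counted from the reactant at its lowest located minimum, by 0.2 kcal/mol, which counts as about the same, both in electronic energy in the gas phase.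

Two levels remain, and they share one basis set. What does M06-2X/6-311+G(d,p) give for the same saddle point? This single point yields a barrier of 24.2 kcal/mol in electronic energy above the reactant at its lowest located minimum at M06-2X/6-311+G(d,p)//B3LYP-D3(BJ)/def2-SVP in the gas phase. For the two sides it yields a reaction energy in electronic energy between the separate, relaxed molecules of the two sides at M06-2X/6-311+G(d,p)//B3LYP-D3(BJ)/def2-SVP in the gas phase that comes to -2.4 kcal/mol. Set against B3LYP-D3(BJ)/def2-SVP, M06-2X/6-311+G(d,p)//B3LYP-D3(BJ)/def2-SVP raises the barrier, counted from the reactant at its lowest located minimum, by 4.4 kcal/mol, both in electronic energy in the gas phase.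

And what does ωB97X-D/6-311+G(d,p) give for it? The hydrogen shift now has a barrier of 24.0 kcal/mol in electronic energy above the reactant at its lowest located minimum at ωB97X-D/6-311+G(d,p)//B3LYP-D3(BJ)/def2-SVP in the gas phase. Between reactant and product stands a reaction energy in electronic energy between the separate, relaxed molecules of the two sides at ωB97X-D/6-311+G(d,p)//B3LYP-D3(BJ)/def2-SVP in the gas phase that comes to -2.0 kcal/mol. Set against B3LYP-D3(BJ)/def2-SVP, ωB97X-D/6-311+G(d,p)//B3LYP-D3(BJ)/def2-SVP raises the barrier, counted from the reactant at its lowest located minimum, by 4.3 kcal/mol, both in electronic energy in the gas phase.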